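How high is the climb for these two molecules to close a five-membered ring? The step as drawn is `CC(=O)[C:7](C)=[N+:2]=[N-:4].COC[N:8]=[CH2:3]>>COC[N:8]1[N:4]=[N:2][C@:7](C)(C(C)=O)[CH2:3]1`. As drawn, from left to right, this step is a 1,3-dipolar cycloaddition of a diazo compound to an imine. Partner A is `CC(=O)[C:7](C)=[N+:2]=[N-:4]`, which bears N2, N4 and C7, and partner B is `[CH2:3]=[N:8]COC`, which bears C3 and N8.

On partner A, C7 carries a methyl group and an acetyl group next to the diazo unit. On partner B, N8 carries a methoxymethyl group and C3 is a methylene end. Two bonds form, C7-C3 and N4-N8. C7-N2 and C3-N8 each drop to a single bond.

How long are the two new bonds at the saddle point, and which has come further? For what comes next, the bond orders are of Wiberg's kind, in the IAO basis and the charges are IAO charges. The optimised structure has 2.07 Å for C7-C3 and 2.12 Å for N4-N8 at the transition state. The closed ring carries C7-C3 measuring 1.55 Å at the product end of the path and N4-N8 measuring 1.37 Å. At the transition state, C7-C3 is further along than N4-N8. C7-C3 has covered 47% of the way to its product bond order at the transition state, and N4-N8 has covered 31% of the way to its product bond order. Where does this point sit on the path? The saddle point is early, and along the path the bonds change in one stage.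

What motion carries the molecules over the top? The saddle point has a single imaginary frequency of 473i cm-1, and of the stretching of the two forming bonds in the imaginary mode, C7-C3 makes up 65%. Which partner gives electrons? Partner A has given up 0.13 e of charge at the transition state, and partner B has taken up 0.13 e of charge at the transition state.

Now the energies. The level is B3LYP-D3(BJ)/def2-SVP in the gas phase and the energies are given in free energy (harmonic, 1 atm), unless something else is named; a barrier is counted from the complex of the two partners. What does it cost to bend each partner into shape? The electronic distortion energy of partner A at B3LYP-D3(BJ)/def2-SVP in the gas phase, 26.1 kcal/mol, is larger than that of partner B, 12.5 kcal/mol.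

Back to the opening question: keeping the structures of the saddle point and of the minima on both sides as B3LYP-D3(BJ)/def2-SVP gave them, the barrier in free energy (harmonic, 1 atm) above the complex of the two partners in the gas phase is 25.9 kcal/mol at B3LYP-D3(BJ)/def2-SVP, 23.9 kcal/mol at PBE0-D3(BJ)/def2-SVP, 25.6 kcal/mol at ωB97M-V/def2-TZVP and 28.4 kcal/mol at ωB97X-D/def2-TZVP. Where does the step end? The path closes with a reaction energy of -6.7 kcal/mol in free energy (harmonic, 1 atm) between the minima at the two ends of the path at B3LYP-D3(BJ)/def2-SVP in the gas phase. B3LYP-D3(BJ)/def2-SVP puts this step's reaction energy too high: on the same geometries ωB97M-V/def2-TZVP gives -13.8 kcal/mol in free energy.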